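`C[C:8]1=[CH:6][C@@H:7](C2CC2)[O:2]1`

Let us start at the board with the groups. A methyl group sits on C8, a cyclopropyl group and one hydrogen sit on C7, C6 between them carries one hydrogen, and O2 is joined to both C7 and C8. The reaction as drawn is `C[C:8]1=[CH:6][C@@H:7](C2CC2)[O:2]1>>C[C:8](/[CH:6]=[CH:7]/C1CC1)=[O:2]`. The reactant holds a four-membered ring. In the product that ring is gone, and the cyclopropyl group still stands on C7. As drawn, from left to right, this step is a four-electron ring opening of a 2H-oxete. O2-C7 breaks. C8-C6 drops to a single bond, C6-C7 rises to a double bond, and O2-C8 rises to a double bond.

How high does the saddle point of this step lie above the reactant? And what happens to that height when we pass from one kind of energy to another, or from one level to another?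

We need a convention: the level is ωB97M-V/def2-TZVP//B3LYP-D3(BJ)/def2-SVP in the gas phase and the energies are given in electronic energy, unless something else is named; a barrier is counted from the reactant at its lowest located minimum. The step faces a 22.5 kcal/mol barrier in electronic energy above the reactant at its lowest located minimum at ωB97M-V/def2-TZVP//B3LYP-D3(BJ)/def2-SVP in the gas phase.

Zero-point energy is the vibrational energy that a molecule keeps even in its lowest vibrational state. With it included we have a 21.0 kcal/mol barrier in electronic energy with zero-point energy above the reactant at its lowest located minimum at ωB97M-V/def2-TZVP//B3LYP-D3(BJ)/def2-SVP in the gas phase. Going from electronic energy to electronic energy with zero-point energy at B3LYP-D3(BJ)/def2-SVP in the gas phase lowers the barrier, counted from the reactant at its lowest located minimum, by 1.6 kcal/mol. Enthalpy comes next, with a 21.1 kcal/mol barrier in enthalpy above the reactant at its lowest located minimum at ωB97M-V/def2-TZVP//B3LYP-D3(BJ)/def2-SVP in the gas phase. Going from electronic energy to enthalpy at B3LYP-D3(BJ)/def2-SVP in the gas phase lowers the barrier, counted from the reactant at its lowest located minimum, by 1.5 kcal/mol. Free energy brings us to a 20.6 kcal/mol barrier in free energy (harmonic, 1 atm) above the reactant at its lowest located minimum at ωB97M-V/def2-TZVP//B3LYP-D3(BJ)/def2-SVP in the gas phase. Going from electronic energy to free energy (harmonic, 1 atm) at B3LYP-D3(BJ)/def2-SVP in the gas phase lowers the barrier, counted from the reactant at its lowest located minimum, by 2.0 kcal/mol. With the low modes treated after Grimme, the step shows a 20.8 kcal/mol barrier in free energy (low modes after Grimme, 1 atm) above the reactant at its lowest located minimum at ωB97M-V/def2-TZVP//B3LYP-D3(BJ)/def2-SVP in the gas phase. Going from electronic energy to free energy (low modes after Grimme, 1 atm) at B3LYP-D3(BJ)/def2-SVP in the gas phase lowers the barrier, counted from the reactant at its lowest located minimum, by 1.8 kcal/mol. At the other standard state, the two treatments give a 20.6 kcal/mol barrier in free energy (harmonic, 1 M) above the reactant at its lowest located minimum at ωB97M-V/def2-TZVP//B3LYP-D3(BJ)/def2-SVP in the gas phase and a 20.8 kcal/mol barrier in free energy (low modes after Grimme, 1 M) above the reactant at its lowest located minimum at ωB97M-V/def2-TZVP//B3LYP-D3(BJ)/def2-SVP in the gas phase.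

Now we keep the geometries and change only the method. With the saddle point and the minima on both sides kept as optimised at B3LYP-D3(BJ)/def2-SVP, the barrier in electronic energy above the reactant at its lowest located minimum in the gas phase comes to 19.8 kcal/mol at B3LYP-D3(BJ)/def2-SVP, 22.1 kcal/mol at ωB97X-D/6-311+G(d,p), 22.5 kcal/mol at ωB97X-D/def2-TZVP and 22.5 kcal/mol at ωB97M-V/def2-TZVP. Two of those entries also come as shifts. Set against B3LYP-D3(BJ)/def2-SVP, ωB97X-D/6-311+G(d,p)//B3LYP-D3(BJ)/def2-SVP raises the barrier, counted from the reactant at its lowest located minimum, by 2.3 kcal/mol, both in electronic energy in the gas phase. In the same way, set against B3LYP-D3(BJ)/def2-SVP, ωB97X-D/def2-TZVP//B3LYP-D3(BJ)/def2-SVP raises the barrier, counted from the reactant at its lowest located minimum, by 2.7 kcal/mol, both in electronic energy in the gas phase.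

Where does the step lead? The step shows a reaction energy in electronic energy between the minima at the two ends of the path at ωB97M-V/def2-TZVP//B3LYP-D3(BJ)/def2-SVP in the gas phase that comes to -25.5 kcal/mol. It also shows a reaction energy in electronic energy between the minima at the two ends of the path at B3LYP-D3(BJ)/def2-SVP in the gas phase that comes to -29.6 kcal/mol.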